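`c1c(Cc2c(cc[c:9]([cH:11]2)[C@@H:5]2[O:6][C@@H:3]([C@@H:2]([O:7]C)[C@@H:8]([C@H:4]2[OH:12])[OH:10])[CH2:1]O)Cl)ccc(c1)OC`

A tetrahydropyran ring is joined at C5, through the bond C9-C5, to a benzene ring; that benzene ring bears a chlorine atom and a methylene bridge to a second benzene ring, which carries a methoxy group. The molecule is this: `c1c(Cc2c(cc[c:9]([cH:11]2)[C@@H:5]2[O:6][C@@H:3]([C@@H:2]([O:7]C)[C@@H:8]([C@H:4]2[OH:12])[OH:10])[CH2:1]O)Cl)ccc(c1)OC`. The moving part is the tetrahydropyran ring itself, C5, C4, C8, C2, C3 and O6, with hydroxyl groups on C4 and C8, a methoxy group on C2 and a hydroxymethyl group on C3. What happens here is a tetrahydropyran ring moving out of its chair. In the chair, C9 on C5 is equatorial, O12 on C4 is equatorial, O10 on C8 is equatorial, O7 on C2 is equatorial and C1 on C3 is equatorial. Every bond stays in place from the first form to the last. The energies and geometries were taken from OrbMol v2, a neural network potential.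

The forecaster saw a fully substituted, sugar-like ring with every group equatorial, and judged the chair strongly favoured. Driving the ring through eclipsed torsions would, the reasoning ran, press the oxygen groups and the aryl group together, above all around C5-C4, where the aryl group and O12 supposedly had to pass each other; this was a mistake, since trans-diequatorial neighbours like these move apart as the ring bond between them becomes eclipsed. Against that supposed strain stood the weak hydroxyl contacts of the chair, since the twist form in the gas phase could bring O12, O10 or the hydroxymethyl oxygen into better contact, with O6 as a further acceptor. A pseudo-axial oxygen near O6 was also thought to gain a little, while the aryl group was to stay pseudo-equatorial if it could. The side groups were taken to follow the ring, the hydroxymethyl rotating to find a partner. The forecaster settled on a barrier a little above that of parent oxane and an end point well above the start, with hydrogen bonding cancelling most of the extra strain.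

The two minima are a chair and a twist-boat. A turn about C9-C5 comes with the motion. The ring's puckering amplitude goes from 0.58 Å in the chair to 0.55 Å at the top and to 0.74 Å in the twist-boat. Gas-phase electronic energy is meant, measured from the first minimum, except where stated. The crossing demands a barrier of 9.6 kcal/mol in electronic energy. The barrier is that of one initial conformer. The same crossing carries 10.2 kcal/mol as the free energy of activation at 298 K (low modes treated after Grimme). Counted from the start, the final form is 5.0 kcal/mol higher in electronic energy. In free energy at 298 K the end lies at 5.3 kcal/mol against the start. The twist-boat faces a barrier of 4.6 kcal/mol in electronic energy for the way back. The potential stands in for ωB97M-V with def2-TZVPD. The guess for the barrier in electronic energy, 10.5 kcal/mol, was 0.9 kcal/mol too high. The forecast of 6.0 kcal/mol for end minus start in electronic energy ended up 1.0 kcal/mol too high. The other chair lies beyond this step and was not computed.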